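Let us start with the bonds you have to make and break, and read them off the atom labels of this reaction: `CC(=O)O[C:4](=[CH2:1])[CH-:2][N+:5](C)=[CH2:7]>>CC(=O)O[C:4]1=[CH:2][N:5](C)[CH2:7][CH2:1]1`. As drawn, from left to right, this step is a 1,5-electrocyclisation of a C-vinyl azomethine ylide.

Now walk along the reactant with me. What do you see? An open chain of five heavy atoms, running C1, C4, C2, N5, C7, with no ring anywhere in the molecule. C1 is a methylene end, joined to C4 by a double bond. C4 carries no hydrogen; its substituent is an acetoxy group, attached through the ester oxygen. C2 bears one hydrogen and the formal negative charge. N5 bears the formal positive charge and a methyl group, and a double bond joins it to C7, the other methylene end.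

What has to be made? One new bond: C7-C1 forms, and it joins the two methylene ends of the chain. What has to be broken? No bond is lost outright; the other changes are changes of order. N5-C7 drops to a single bond. C4-C1 drops to a single bond. C2-C4 rises to a double bond. Which parts stay untouched? You will find no change of bond in the acetoxy group or at the methyl group on N5.

And what do you get? A neutral five-membered ring made of C1, C2, C4, N5 and C7, with its one ring double bond between C2 and C4. The acetoxy group stands on C4 of that double bond, and N5 is now an uncharged ring nitrogen bearing its methyl group.

Barriers from the reactant at its lowest located minimum, in electronic energy, in the gas phase, on geometries optimised at B3LYP-D3(BJ)/def2-SVP. The barrier of this step: 11.2 kcal/mol at M06-2X/def2-TZVP; 8.9 kcal/mol at ωB97M-V/def2-TZVP; the move, -2.3 kcal/mol. The class's own record, 49 steps computed alike: a median move of -1.7 kcal/mol, eight of ten from -2.4 kcal/mol to -1.4 kcal/mol: this step lies inside that span. In eight of ten or more of these steps the class's median, added to the barrier at M06-2X/def2-TZVP, gave the barrier at ωB97M-V/def2-TZVP to within 0.7 kcal/mol: on a next step of the class computed alike allow for that much. For this step the sum is 9.5 kcal/mol and the barrier at ωB97M-V/def2-TZVP 8.9 kcal/mol: 0.6 kcal/mol apart, within the allowance; without the median added the miss is 2.3 kcal/mol; this step is one of the 49 steps counted.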